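I start with what is drawn. My reactant is `O=[C:5]([N:2]=[N+:1]=[N-:8])[CH2:6]Cl`. C5 is a carbonyl carbon. It carries the oxygen, the chloromethyl carbon C6 and N2, the inner end of the azide chain. N2 is joined to N1, and N1 to the terminal N8. The chain bears formal charges: plus on N1, minus on N8. The chlorine sits on C6.

Now the product side. I see two molecules, `[N:8]#[N:1]` and `O=[C:5]=[N:2][CH2:6]Cl`. The first holds N1 and N8. The second holds everything else. I compare neighbours atom by atom. C6 is on C5 in the reactant and on N2 in the product, so the chloromethyl group has moved from carbon to nitrogen. C5 keeps its oxygen. N2 has lost N1.

That gives me my list. C6-N2 forms. C6-C5 breaks. N2-N1 breaks. C5-N2 rises to a double bond. N1-N8 ends as a triple bond. So one bond forms and two break, all in a single reaction arrow.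

What is open? How high is the barrier? Where does the transition state lie? Do the bonds change together or one after the other? I take these in turn, walking from the reactant end to the product end.

I fix my conventions now. Energies are given in electronic energy at B3LYP-D3(BJ)/def2-SVP in the gas phase, unless something else is named, and a barrier is counted from the minimum at the reactant end of the path. Bond orders are Wiberg bond orders in the IAO basis.

I begin at the reactant end of the stretch, with three bonds in view: C6-N2, C6-C5 and N2-N1. 1% into the stretch of the path in which the bonds change, the electronic energy at B3LYP-D3(BJ)/def2-SVP in the gas phase stands at 14.3 kcal/mol above the minimum at the reactant end of the path; C6-N2 is 2.37 Å long (bond order 0.02), C6-C5 is 1.54 Å long (0.94), N2-N1 is 1.40 Å long (1.24).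

Next I want the top of the climb. The calculation puts it at a barrier of 36.7 kcal/mol in electronic energy above the minimum at the reactant end of the path at B3LYP-D3(BJ)/def2-SVP in the gas phase. Beside it stands a barrier of 28.2 kcal/mol in electronic energy above the minimum at the reactant end of the path at ωB97M-V/def2-TZVP//B3LYP-D3(BJ)/def2-SVP in the gas phase.

Where does that top sit on the stretch? The transition state comes at 28% of the stretch of the path in which the bonds change. Judged by how far the bond changes have come, the transition state is early.

I stay at the saddle point and set the N2-N1 bond against the other two. At the transition state, N2-N1 is further along than C6-N2, and at the transition state, N2-N1 is further along than C6-C5.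

Now the sequence over the whole path. Along the path N2-N1 changes before C6-N2, and along the path C6-C5 lags behind N2-N1. I want each bond's midpoint as well. N2-N1 reaches half of its change at 18% of the stretch of the path in which the bonds change; C6-C5 reaches half of its change at 48% of that stretch; C6-N2 reaches half of its change at 57% of that stretch.

How many stages does this walk contain? The path has a single stage.

I go on to the product end of the stretch and look at the same three bonds. 97% into the stretch of the path in which the bonds change, the electronic energy at B3LYP-D3(BJ)/def2-SVP in the gas phase stands at 26.2 kcal/mol below the minimum at the reactant end of the path; C6-N2 is 1.49 Å long (bond order 0.94), C6-C5 is 2.07 Å long (0.07), N2-N1 is 2.66 Å long (0.01).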